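When `[CH2:10]=[CH:3][CH2:8][O:5][c:6]1[cH:2][cH:4][cH:13][c:9](C2CC2)[cH:12]1` moves its allyl group from oxygen onto the ring, which ways are open to it, and how high is each one?

All four paths start from that one molecule, so let us read the fork off the structure. O5 sits on C6, and C6 has two ring neighbours that carry hydrogen. One of them, C12, stands next to C9, the carbon with the cyclopropyl group. The other is C2. Paths 4 and 3 go to C12: C12-C10 forms, O5-C8 breaks, and the result is `[CH2:8]=[CH:3][CH2:10][C@H:12]1[C:6](=[O:5])[CH:2]=[CH:4][CH:13]=[C:9]1C1CC1`. Paths 2 and 1 go to C2: C2-C10 forms, O5-C8 breaks, and the result is `[CH2:8]=[CH:3][CH2:10][C@H:2]1[CH:4]=[CH:13]C(C2CC2)=C[C:6]1=[O:5]`. In every case C6-O5 rises to a double bond, C8-C3 rises to a double bond, and C3-C10 drops to a single bond.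

Each product can therefore be reached by two routes. The atoms O5, C8, C3 and C10, with C6 and the receiving ring carbon, make up a six-membered ring at the transition state. That ring is a boat on paths 4 and 2 and a chair on paths 1 and 3. Two things are open. How far have the changing bonds got at each transition state? And how high is each barrier from the common reactant?

Start with path 4, whose optimised boat has lengths of 2.27 Å for C12-C10 and 2.18 Å for O5-C8 at the transition state of path 4. Bond orders are Wiberg bond orders in the IAO basis, at B3LYP-D3(BJ)/def2-SVP, and on that measure on average the two forming and breaking bonds stand at 54% of their change in bond order at the transition state of path 4. Path 2 reaches C2 through a boat, with lengths of 2.27 Å for C2-C10 and 2.19 Å for O5-C8 at the transition state of path 2, and on average the two forming and breaking bonds stand at 54% of their change in bond order. Path 1 reaches that carbon through a chair and shows lengths of 2.20 Å for C2-C10 and 2.10 Å for O5-C8 at the transition state of path 1, and on average the two forming and breaking bonds stand at 54% of their change in bond order. Path 3 reaches C12 through a chair, with lengths of 2.20 Å for C12-C10 and 2.10 Å for O5-C8 at the transition state of path 3, and on average the two forming and breaking bonds stand at 54% of their change in bond order.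

Now the energies. Energies are given in electronic energy at ωB97M-V/def2-TZVP//B3LYP-D3(BJ)/def2-SVP in the gas phase, unless something else is named, and a barrier is counted from the reactant at its lowest located minimum. Across the four paths, in rising order of the barrier in electronic energy above the reactant at its lowest located minimum at ωB97M-V/def2-TZVP//B3LYP-D3(BJ)/def2-SVP in the gas phase: path 3, 39.5 kcal/mol, and path 1, 39.8 kcal/mol, about the same; path 4, 44.5 kcal/mol, and path 2, 44.8 kcal/mol, about the same. For the two chairs, the barrier in electronic energy above the reactant at its lowest located minimum at ωB97M-V/def2-TZVP//B3LYP-D3(BJ)/def2-SVP in the gas phase of path 1 and that of path 3 lie 0.3 kcal/mol apart, which counts as about the same. Path 3 and path 1 lie too close to name a winner. Between the two routes to C12, the barrier in electronic energy above the reactant at its lowest located minimum at ωB97M-V/def2-TZVP//B3LYP-D3(BJ)/def2-SVP in the gas phase of path 3 lies 5.0 kcal/mol below that of path 4. For the two products, in rising order of the reaction energy in electronic energy between the separate, relaxed molecules of the two sides at ωB97M-V/def2-TZVP//B3LYP-D3(BJ)/def2-SVP in the gas phase: path 1, 7.9 kcal/mol, and path 2, 7.9 kcal/mol, about the same; path 3, 9.6 kcal/mol, and path 4, 9.6 kcal/mol, about the same.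

What sets the transition states apart? Take the two changing bonds on each path in turn. At the transition state of path 4, C12-C10 is less advanced than O5-C8, and at the transition state of path 2, O5-C8 is further along than C2-C10. On the chairs, at the transition state of path 1, O5-C8 is further along than C2-C10, and O5-C8 is further along than C12-C10 at the transition state of path 3. Where along the path do the four saddle points stand? In the calculation, the transition state is central in all four paths. How evenly do the two bonds change? Here, in rising order of the synchronicity at the transition state: path 2, 0.66, and path 4, 0.67, about the same; path 1, 0.73, and path 3, 0.74, about the same. Next comes the breaking bond: in rising order of the length of O5-C8 at the transition state: path 1, 2.10 Å, and path 3, 2.10 Å, about the same; path 4, 2.18 Å, and path 2, 2.19 Å, about the same.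

Does the O5-C8 distance at the transition state go along with the barrier?

Among the four paths, in every pair that differs in both, the lower barrier in electronic energy above the reactant at its lowest located minimum at ωB97M-V/def2-TZVP//B3LYP-D3(BJ)/def2-SVP in the gas phase goes with the shorter O5-C8 distance at the transition state.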